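The step is drawn as `CC(=O)/[CH:2]=[CH:1]/[CH:5]=[CH2:6].c1coc(C[CH:9]=[O:4])c1>>CC(=O)[C@H:2]1[CH:1]=[CH:5][CH2:6][O:4][C@@H:9]1Cc1ccco1`. In the left-hand molecule, the chain C2, C1, C5, C6 carries an acetyl group on C2 and closes with a methylene end at C6. The other molecule is an aldehyde: C9 bears O4 and a methylene group that links it to a furan ring. As drawn, from left to right, this step is a hetero-Diels-Alder reaction of a diene with a heterodienophile. Two bonds form, C2-C9 and C6-O4, and they close a six-membered ring made of C2, C1, C5, C6, O4 and C9. As drawn, C1-C5 rises to a double bond, while C2-C1, C5-C6 and C9-O4 each drop to a single bond. The saddle point is exo and s-cis: the reacting atoms form a ring of six atoms, and the oxygen of the carbonyl group on C2 lies on the same side of its bond to C2 as the double bond C2-C1.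

How high is this saddle point, and does one number describe it when the same geometries are evaluated at other levels? Energies are given in electronic energy at ωB97M-V/def2-TZVP//B3LYP-D3(BJ)/def2-SVP in the gas phase and a barrier is counted from the separated molecules, unless something else is named. The calculation places the saddle point at a barrier of 23.3 kcal/mol in electronic energy above the separated molecules at ωB97M-V/def2-TZVP//B3LYP-D3(BJ)/def2-SVP in the gas phase. Side by side, on the geometries optimised at B3LYP-D3(BJ)/def2-SVP, the saddle point's and those of the minima on both sides, the barrier in electronic energy above the separated molecules in the gas phase comes to 18.1 kcal/mol at B3LYP-D3(BJ)/def2-SVP, 22.3 kcal/mol at B3LYP-D3(BJ)/def2-TZVP, 16.4 kcal/mol at PBE0-D3(BJ)/def2-SVP, 21.2 kcal/mol at ωB97X-D/def2-SVP and 23.3 kcal/mol at ωB97M-V/def2-TZVP. Each of these levels can now be set against the level of the geometry itself. With the functional kept and the basis set changed, from B3LYP-D3(BJ)/def2-SVP to B3LYP-D3(BJ)/def2-TZVP//B3LYP-D3(BJ)/def2-SVP the barrier, counted from the separated molecules, rises by 4.2 kcal/mol; both barriers are in electronic energy in the gas phase. With the basis set kept and the functional changed, from B3LYP-D3(BJ)/def2-SVP to PBE0-D3(BJ)/def2-SVP//B3LYP-D3(BJ)/def2-SVP the barrier, counted from the separated molecules, falls by 1.7 kcal/mol; both barriers are in electronic energy in the gas phase. For a second change of functional on that basis set, from B3LYP-D3(BJ)/def2-SVP to ωB97X-D/def2-SVP//B3LYP-D3(BJ)/def2-SVP the barrier, counted from the separated molecules, rises by 3.1 kcal/mol; both barriers are in electronic energy in the gas phase.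

Where does the step lead? The step has a -20.2 kcal/mol reaction energy in electronic energy between the minima at the two ends of the path at ωB97M-V/def2-TZVP//B3LYP-D3(BJ)/def2-SVP in the gas phase. The same step has a -15.7 kcal/mol reaction energy in electronic energy between the minima at the two ends of the path at B3LYP-D3(BJ)/def2-SVP in the gas phase.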